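What happens when this phenyl-bearing pyrone meets this methyl-bearing alkyne, and how high is the barrier on the way?

Let us start from the drawing, and take it slowly: `O=c1o[cH:6][c:7](-c2ccccc2)[cH:9][cH:3]1.C[C:8]#[CH:2]>>C[C:8]1=[CH:2][C@H:3]2C(=O)O[C@@H:6]1[C:7](c1ccccc1)=[CH:9]2`. Begin with the groups around the reacting atoms. In the pyrone ring, C3 is bonded to the carbonyl carbon and C6 is bonded to the ring oxygen. C7 carries the phenyl group, and C9 lies between C7 and C3, so C3 and C6 are the two ends of a four-carbon stretch. On the alkyne, C8 carries the methyl group and C2 carries a hydrogen.

Two bonds form, C3-C2 and C6-C8. C2-C8 is a triple bond as drawn and a double bond in the drawn product, and C9-C7 gains double-bond character. The step drawn here, read from left to right, is a Diels-Alder reaction of a 2-pyrone with an alkyne.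

Now, what could one say from the structures alone? The forecaster expected a single stage with no intermediate. It mistook C3, with the carbonyl beside it, for the electron-poor end, which in this pyrone is C6. It expected the bare terminal carbon C2 to be the nucleophilic end. The forecaster reasoned that the methyl group on C8 should hold C6-C8 back. It therefore expected C3-C2 to run ahead of C6-C8. It judged that the unactivated alkyne and the stabilization given up by the pyrone ring should both add to the barrier. It expected a central transition state since C3-C2 should have come some way and C6-C8 should not.

Now to the calculation. The level is B3LYP-D3(BJ)/def2-SVP in the gas phase and the energies are given in electronic energy, unless something else is named; a barrier is counted from the complex of the two partners. Bond orders are Wiberg bond orders in the IAO basis.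

What shape does the path have? The blind forecast that the path would run in one stage holds: the path runs in one stage.

Where does the transition state lie? The transition state lies at 40% of the stretch of the path in which the bonds change. Watch C3-C2 and C6-C8 at that point: at 40% of the stretch of the path in which the bonds change the electronic energy at B3LYP-D3(BJ)/def2-SVP in the gas phase is 24.8 kcal/mol above the complex of the two partners, with C3-C2 at 2.26 Å (bond order 0.32), C6-C8 at 2.19 Å (0.34).

How high is the climb? It comes out as a barrier in electronic energy above the complex of the two partners at ωB97M-V/def2-TZVP//B3LYP-D3(BJ)/def2-SVP in the gas phase that comes to 27.1 kcal/mol. Beside it stands a barrier in electronic energy above the complex of the two partners at B3LYP-D3(BJ)/def2-SVP in the gas phase that comes to 24.8 kcal/mol. The blind forecast of 27.0 kcal/mol for the barrier in electronic energy above the complex of the two partners at B3LYP-D3(BJ)/def2-SVP in the gas phase was 2.2 kcal/mol too high.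

How far have the bonds come at that transition state? The blind forecast that the transition state would be central does not hold: judged by how far the bond changes have come at the transition state, 34% on average (under 40% early, over 60% late), the transition state is early; the per cent of the stretch says where it lies on the way, which is another measure.

Do the two new bonds change together or one after the other? At the transition state, C6-C8 and C3-C2 are about equally far along. Along the path, C3-C2 is half changed at 53% of the stretch of the path in which the bonds change, and C6-C8 is half changed at 50% of that stretch. As to the sequence, the blind forecast that C3-C2 would change before C6-C8 along the path stays open: the calculation does not settle it.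

Now C3-C2 and C6-C8 once again: at 96% of the stretch of the path in which the bonds change the electronic energy at B3LYP-D3(BJ)/def2-SVP in the gas phase is 19.2 kcal/mol below the complex of the two partners, with C3-C2 at 1.69 Å (bond order 0.90), C6-C8 at 1.60 Å (0.93).

The point at 96% of that stretch is not the path's end: its energy stands 13.2 kcal/mol above the minimum at the product end of the path. The calculation gives a -32.4 kcal/mol reaction energy in electronic energy between the minima at the two ends of the path at B3LYP-D3(BJ)/def2-SVP in the gas phase.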